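The groups that sit at the reacting atoms can be read from the reaction as drawn: `Br[C:4]#[N+:1][O-:9].C[C:8](c1ccc(OC(F)(F)F)cc1)=[S:5]>>C[C@:8]1(c2ccc(OC(F)(F)F)cc2)[O:9][N:1]=[C:4](Br)[S:5]1`. As drawn, from left to right, this step is a 1,3-dipolar cycloaddition of a nitrile oxide to a thiocarbonyl group.

Two molecules stand on the left. One is a nitrile oxide whose carbon, C4, carries a bromine atom; C4 is joined by a triple bond to N1, and N1 by a single bond to O9, with a formal positive charge on N1 and a formal negative charge on O9. Each molecule on the left is neutral overall, the nitrile oxide through this pair of formal charges. The other is a thiocarbonyl compound in which C8 is doubly bonded to S5 and also carries a methyl group and a phenyl ring, and that ring has a trifluoromethoxy group para to C8. A single molecule stands on the right, a five-membered ring built from C8, O9, N1, C4 and S5. Two bonds are new there: C4-S5 joins the carbon of the nitrile oxide to the sulfur, and O9-C8 joins the oxygen of the nitrile oxide to the thiocarbonyl carbon. C4-N1 is drawn double in the ring, where it was triple, and S5-C8 drops to a single bond. The formal charges on N1 and O9 are absent from the product. The drawing gives C8 one defined configuration on the product side.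

In this class two molecules become one; for both reaction energies the reactant side's energy is taken off the product side's: a difference between the separate, relaxed molecules of the two sides; a single level serves throughout, B3LYP-D3(BJ)/def2-SVP in the gas phase, for geometries and harmonic frequencies too; each species counts as an ideal gas at 1 atm, 298.15 K. The electronic reaction energy of this step, -42.1 kcal/mol, becomes -26.2 kcal/mol in free energy: the correction amounts to +15.9 kcal/mol. By itself the entropy term is +14.9 kcal/mol: of two molecules' translation and rotation only one molecule's is left in the product; zero-point energy and thermal enthalpy make up the other +1.0 kcal/mol of the correction. Across all classes, over 22,021 computed steps in which two molecules become one (none larger than 28 non-hydrogen atoms), the median of the corrections is +18.1 kcal/mol and four in five fall between +16.1 kcal/mol and +19.7 kcal/mol; where no class is known, add 18.1 kcal/mol to the electronic reaction energy and keep a margin of 2.0 kcal/mol. The margin is too narrow for some kinds of joining, though, whose correction is only about 15 kcal/mol. The 71 steps counted for this class have their median correction at +16.5 kcal/mol, and four in five of the corrections lie between +15.3 kcal/mol and +18.0 kcal/mol; this step's own correction lies inside that range. The finer rule puts the reaction energy in free energy of a further step of the class at its electronic reaction energy plus 16.5 kcal/mol, margin 1.5 kcal/mol, as far as that range reaches from the median; a margin here is on the correction alone, not on the reaction energy's own accuracy. Worked on this step, the rule by the count of molecules gives -24.0 kcal/mol; computed: -26.2 kcal/mol; 2.2 kcal/mol apart, outside the count's margin of 2.0 kcal/mol. By the class's rule the estimate is -42.1 kcal/mol plus 16.5 kcal/mol, or -25.6 kcal/mol: a gap of 0.6 kcal/mol to the computed -26.2 kcal/mol, inside that rule's margin of 1.5 kcal/mol; the nearer estimate is the class's. For steps of this kind the more reliable ωB97M-V/def2-TZVP puts the electronic reaction energy about 8 kcal/mol lower than B3LYP-D3(BJ)/def2-SVP does, which would make it about -50 kcal/mol for this step.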